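The forecaster could see the drawn structures, the bonds that change, the level and the medium, and could see no computed number. The step is drawn as `C1COC([CH:6]=[O+:5][BH3-:1])O1>>C1COC([CH2:6][O:5][BH2:1])O1`. As drawn, from left to right, this step is a hydride shift from boron to carbon in the Lewis adduct of a borane and a carbonyl compound.

In the reactant `[BH3-:1][O+:5]=[CH:6]C1OCCO1`, boron B1 carries a formal negative charge and oxygen O5 a formal positive charge. O5 is joined to B1 by a single bond and to C6 by a double bond. B1 bears three hydrogens, and H1 is one of them. The carbon substituent is a five-membered ring with two oxygen atoms. In the product `[BH2:1][O:5][CH2:6]C1OCCO1`, O5 is singly bound to both C6 and B1, and the two formal charges are gone. Reading the two sides against each other, H1-C6 forms and B1-H1 breaks, and C6-O5 drops to a single bond.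

The forecaster pictured H1 migrating within the adduct with C6-O5 relaxing and B1-O5 tightening. The forecaster reasoned that the bond from boron to oxygen would leave C6 strongly positive and within reach of the hydrides on B1. The forecaster judged that boron would hold its hydrides loosely, in the mistaken belief that it had given up electron density to oxygen, when in the adduct it accepts electron density from oxygen. Breaking B1-H1 should then cost little. The forecaster argued that turning a zwitterionic adduct into a neutral alkoxyborane should release a great deal of energy. The transition state should therefore come early. The forecaster concluded that these effects should ease the climb from the adduct minimum. B1-H1 would be stretched from its normal value at the transition state. H1-C6 would remain clearly longer than the finished bond.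

The energies come next, and energies are given in enthalpy at PBE0-D3(BJ)/def2-TZVP//B3LYP-D3(BJ)/def2-SVP in the gas phase, unless something else is named, and a barrier is counted from the minimum at the reactant end of the path. The path has a single stage. The calculation gives a barrier in enthalpy above the minimum at the reactant end of the path at PBE0-D3(BJ)/def2-TZVP//B3LYP-D3(BJ)/def2-SVP in the gas phase that comes to 11.5 kcal/mol. The blind forecast of 11.0 kcal/mol for the barrier in enthalpy above the minimum at the reactant end of the path at PBE0-D3(BJ)/def2-TZVP//B3LYP-D3(BJ)/def2-SVP in the gas phase came out 0.5 kcal/mol too low, which counts as a hit. For the step as a whole, the computed figure is a -41.7 kcal/mol reaction energy in enthalpy between the minima at the two ends of the path at PBE0-D3(BJ)/def2-TZVP//B3LYP-D3(BJ)/def2-SVP in the gas phase.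

The optimised saddle point carries a single imaginary frequency of 300i cm-1. Of the stretching of the two forming and breaking bonds in the imaginary mode, H1-C6 makes up 99%.

The geometry of the two bonds gives the next comparison. For the bond that breaks, the computed structures have a B1-H1 distance of 1.22 Å at the reactant end of the path and a B1-H1 distance of 1.24 Å at the transition state. The forecast of 1.33 Å for B1-H1 came out 0.09 Å too long, which counts as a hit. For the bond that forms, the path has an H1-C6 distance of 1.10 Å at the product end of the path and an H1-C6 distance of 2.08 Å at the transition state. The forecast of 1.48 Å for H1-C6 came out 0.60 Å too short.

The electronic structure along the path remains to be described, and by bond order is meant the Wiberg bond order in the IAO basis, by charge the IAO charge, at B3LYP-D3(BJ)/def2-SVP. The migrating atom carries -0.02 e on H1 at the reactant end of the path and -0.02 e on H1 at the transition state. The boron atom it leaves has -0.25 e on B1 at the reactant end of the path and -0.19 e on B1 at the transition state.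

Turning to the bonding at the saddle point, the two bonds of the shift stand at an H1-C6 bond order of 0.06 and a B1-H1 bond order of 0.87. The two bonds around oxygen show a C6-O5 bond order of 1.57 and a B1-O5 bond order of 0.54. H1-C6 has made 4% of its change in bond order, and B1-H1 has made 9% of its change in bond order. Set against each other, the two bonds of the shift have a synchronicity of 0.59 at the transition state. On average the two forming and breaking bonds stand at 6% of their change in bond order at the transition state. The blind forecast that the transition state would be early holds: this is an early transition state.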